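Question: in the step `COC(=O)c1ccc([C:9](=[CH2:7])[N-:4][N+:3]#[C:8]C)cc1>>COC(=O)c1ccc([C:9]2=[N:4][N:3]=[C:8](C)[CH2:7]2)cc1`, what is each molecule, and which bonds differ between the two sides?

The reacting carbon C9 carries a benzene ring, and the para position of that ring carries a methyl ester group. C9 is also bonded to the methylene end C7, which bears two hydrogens, and to the nitrogen N4. At the other end of the chain, C8 carries a methyl group and is bonded to the nitrogen N3. As drawn, from left to right, this step is a 1,5-electrocyclisation of an N-vinyl nitrile imine.

The reactant `[CH2:7]=[C:9]([N-:4][N+:3]#[C:8]C)c1ccc(C(=O)OC)cc1` is an open chain at its reacting atoms: C9 is joined to C7 by a double bond and to N4 by a single bond, N4 is joined to N3 by a single bond, and N3 is joined to C8 by a triple bond. It bears two formal charges, minus on N4 and plus on N3. The product `COC(=O)c1ccc(C2=NN=C(C)C2)cc1` bears no formal charge and holds a new five-membered ring with its two nitrogens adjacent.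

The one new bond is C8-C7, which joins the methyl-bearing carbon to the methylene carbon and closes the ring. The drawing shows no bond broken outright. C9-C7 drops to a single bond, and N4-C9 rises to a double bond. C8-N3, drawn triple in the reactant, is drawn double in the product. C7, a vinyl end in the reactant, is a ring methylene bonded to both C8 and C9 in the product.

A reaction energy is the difference between the reactant and the product, each at its lowest located minimum; both levels are run on one set of geometries, from B3LYP-D3(BJ)/def2-SVP; the comparison is of electronic energies in the gas phase. This step's reaction energy is -46.1 kcal/mol at M06-2X/def2-TZVP and -51.7 kcal/mol at ωB97M-V/def2-TZVP; that is a shift of -5.6 kcal/mol. Within the class, over 133 counted steps, the shift has its median at -5.8 kcal/mol; -6.5 kcal/mol to -5.1 kcal/mol holds eight of ten; among those counted, this step lies inside that span. Given a further step of the class, the reaction energy at ωB97M-V/def2-TZVP is estimated as the one at M06-2X/def2-TZVP less 5.8 kcal/mol, allowing 0.7 kcal/mol, as far as that span reaches from the median; it is the shift's spread that the margin measures: how near either level comes to the true value is another matter. Applied to this step, the rule turns -46.1 kcal/mol into -51.9 kcal/mol (less 5.8 kcal/mol); at ωB97M-V/def2-TZVP the calculation gives -51.7 kcal/mol, a gap of 0.2 kcal/mol, inside the margin.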